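Which bonds have to be made and broken in `C[C:2](=[CH2:1])[CH-:7][N+:8](c1cccc(C#N)c1)=[CH2:9]>>C[C:2]1=[CH:7][N:8](c2cccc(C#N)c2)[CH2:9][CH2:1]1`? As drawn, from left to right, this step is a 1,5-electrocyclisation of a C-vinyl azomethine ylide. Take the left side to begin with. You are looking at an open chain of five atoms, running C1, C2, C7, N8, C9, and both of its ends are methylene carbons. Two double bonds lie in that chain, C2-C1 at one end and N8-C9 at the other. The drawing puts a formal positive charge on N8 and a formal negative charge on C7, and the molecule as a whole is neutral. What do you have on the right side? The product is a neutral five-membered ring with one nitrogen atom in it, and it carries no formal charges. Which bond is new? C9-C1 forms, joining the two methylene ends. Which bonds are gone? None breaks outright, but two bonds lose their double-bond status. C2-C1 drops to a single bond. N8-C9 drops to a single bond as well. Meanwhile C7-C2 rises to a double bond. What sits at the reacting atoms? C2 carries a methyl group, C7 carries one hydrogen, and N8 carries a phenyl ring with a cyano group meta to the nitrogen. Each reaction energy is the difference between the reactant and the product, each at its lowest located minimum: what the product side has, less what the reactant side has; geometries, harmonic frequencies and energies are all computed at B3LYP-D3(BJ)/def2-SVP in the gas phase; throughout this class one molecule becomes another; each species counts as an ideal gas at 1 atm, 298.15 K. The electronic reaction energy of this step, -48.0 kcal/mol, becomes -45.7 kcal/mol in free energy: the correction amounts to +2.3 kcal/mol. The number of molecules stays the same, so translation and nearly all rotation carry over: the entropy term alone comes to +0.6 kcal/mol; beside the entropy term stands +1.7 kcal/mol of zero-point energy and thermal enthalpy. Whatever the class, over 14,077 computed steps in which one molecule becomes another, the largest with 26 non-hydrogen atoms, the correction has a median of 0.0 kcal/mol, and four in five lie between -1.7 kcal/mol and +2.8 kcal/mol; without a class to go by, the estimate is the electronic reaction energy itself, give or take 2.8 kcal/mol. The 124 steps counted for this class have their median correction at +2.7 kcal/mol, and four in five of the corrections lie between +2.1 kcal/mol and +3.2 kcal/mol; this step's own correction lies inside that range. To estimate the reaction energy in free energy of a further step of this class, add 2.7 kcal/mol to its electronic reaction energy and allow 0.6 kcal/mol, that range's farthest reach from its median; what the margin covers is the correction's spread, not the error of a reaction energy. Worked on this step, the rule by the count of molecules keeps -48.0 kcal/mol; computed: -45.7 kcal/mol; 2.3 kcal/mol apart, inside the count's margin of 2.8 kcal/mol. The class's rule, worked likewise: -48.0 kcal/mol plus 2.7 kcal/mol gives -45.3 kcal/mol, 0.4 kcal/mol from the computed -45.7 kcal/mol, inside the class's margin of 0.6 kcal/mol; here the class's rule comes nearer.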